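`C[C:7](=[O:4])[C:8](C(F)(F)F)=[C:2]=[O:9].[CH:1]#[CH:6]>>C[c:7]1[o:4][cH:1][cH:6][c:2](=[O:9])[c:8]1C(F)(F)F`

`CC(C)C[C:8]([C:7](C)=[O:4])=[C:2]=[O:9].[CH:1]#[CH:6]>>CC(C)C[c:8]1[c:7](C)[o:4][cH:1][cH:6][c:2]1=[O:9]`

The two reactions drawn here belong to one class: read from left to right, each is a [4+2] cycloaddition of an alpha-oxoketene with an alkyne to a 4H-pyran-4-one.

Same in the trifluoromethyl member and the isobutyl member: the partner is ethyne, with C1 and C6 joined by a triple bond, and the other molecule carries an acetyl group and a ketene unit on one carbon, C8. In the acetyl group, C7 holds a methyl group and the carbonyl oxygen O4. In the ketene unit, C8 is double-bonded to C2, and C2 is double-bonded to O9. Two bonds form: O4-C1 and C2-C6. No bond breaks outright as drawn. O4-C7 drops to a single bond, C8-C2 drops to a single bond, C1-C6 drops to a double bond, and C7-C8 rises to a double bond. Each product holds a six-membered ring with one oxygen in it. Going round that ring: O4, C1, C6, C2, C8, C7. C2 keeps O9 as a ring carbonyl, and C7 keeps its methyl group. The one change is the group on C8: trifluoromethyl in one member, and isobutyl, attached through its methylene carbon, in the other. C8 takes part in neither new bond; it sits next to C2, an end of C2-C6. The products are the two pyranones carrying that group on C8.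

A gap is called only where it is larger than 1.0 kcal/mol; the two barriers have the same kind of zero: the separated molecules; the energies at both levels rest on the geometries optimised at B3LYP-D3(BJ)/def2-SVP; every barrier below is an electronic energy in the gas phase.

At B3LYP-D3(BJ)/def2-SVP the calculation gives 15.1 kcal/mol for the trifluoromethyl member and 18.2 kcal/mol for the isobutyl member: the trifluoromethyl member has the lower barrier, by 3.1 kcal/mol.

At ωB97M-V/def2-TZVP the barrier is 22.4 kcal/mol for the trifluoromethyl member and 24.6 kcal/mol for the isobutyl member; the gap is 2.2 kcal/mol, and the lower barrier is the trifluoromethyl member's.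

Between B3LYP-D3(BJ)/def2-SVP and ωB97M-V/def2-TZVP the two barriers move by +7.3 kcal/mol (the trifluoromethyl member) and +6.4 kcal/mol (the isobutyl member); taken as the isobutyl member's barrier less the trifluoromethyl member's, the gap is +3.1 kcal/mol at B3LYP-D3(BJ)/def2-SVP and +2.2 kcal/mol at ωB97M-V/def2-TZVP, a move of 0.9 kcal/mol.

For the 299 pairs counted in this class, which 216 reactions make up, barriers move by 7.6 kcal/mol in the median, gaps by 0.5 kcal/mol, each taken without its sign; in eight of ten pairs the gap moves by 0.9 kcal/mol at most; of the 196 pairs whose gap is called at B3LYP-D3(BJ)/def2-SVP, the order at ωB97M-V/def2-TZVP is the same in 168, the reverse in none and too close to call in 28; this pair is among those counted.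

When a further pair of the class is taken up, the estimate of the gap at ωB97M-V/def2-TZVP is the gap at B3LYP-D3(BJ)/def2-SVP, to within 0.9 kcal/mol in eight cases of ten; against a gap's 0.5 kcal/mol, a barrier's own median move is 7.6 kcal/mol: twice as much or more; none of these numbers says how accurate either level is.

This pair's own move of the gap, 0.9 kcal/mol, lies within the 0.9 kcal/mol that covers eight cases of ten; the trifluoromethyl member has the lower barrier at B3LYP-D3(BJ)/def2-SVP and at ωB97M-V/def2-TZVP alike: the order holds.

How often such an estimate holds was counted on some computed cases of the class; for further cases it may hold less often.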